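In `C[O:7][C:5][CH2:2]C1CCC1>>C[O:7]/[CH:5]=[CH:2]/C1CCC1`, the bond to be made is H2-C5 and the bond to be broken is H2-C2. As drawn, from left to right, this step is a 1,2-shift of hydrogen in a singlet carbene. The reactant `C[O:7][C:5][CH2:2]C1CCC1` has its carbene centre at C5, which is drawn with two bonds, one to O7 and one to C2, and with no hydrogen. O7 bears a methyl group, so C5 carries a methoxy group. C2 is a methylene carbon: it holds H2, a second hydrogen and a cyclobutyl ring, attached through one ring carbon. That ring has four carbons, and none of its bonds stands among those that change. The methyl group likewise keeps all its bonds. H2 starts on C2, the direct neighbour of C5, so the hydrogen passes from one end of C2-C5 to the other. The second hydrogen on C2 stays where it is. H2-C2 breaks, H2-C5 forms, and C2-C5 rises to a double bond. The product `C[O:7]/[CH:5]=[CH:2]/C1CCC1` is an enol ether: C5 now bears the former H2 and O7 beside its double bond to C2, and C2 bears its remaining hydrogen and the cyclobutyl ring, with the methoxy group and the ring trans across the double bond as drawn. O7-C5 is drawn as a single bond on both sides of the arrow. Geometries from B3LYP-D3(BJ)/def2-SVP; on them electronic energies in the gas phase, barriers from the reactant at its lowest located minimum. 20.7 kcal/mol at B3LYP-D3(BJ)/def2-SVP, 21.5 kcal/mol at ωB97M-V/def2-TZVP: this step's barrier moves by +0.8 kcal/mol between the two. The 117 steps of its class computed alike show +0.8 kcal/mol in the median for that change, eight of ten between -0.7 kcal/mol and +2.2 kcal/mol: this step lies inside that span. What to allow for on a next step of this class computed alike: 1.5 kcal/mol around the barrier at B3LYP-D3(BJ)/def2-SVP with the class's median added, as in eight of ten or more of these steps. For this step the sum is 21.5 kcal/mol and the barrier at ωB97M-V/def2-TZVP 21.5 kcal/mol: 0.0 kcal/mol apart, within the allowance; taken as it is, the barrier at B3LYP-D3(BJ)/def2-SVP misses that at ωB97M-V/def2-TZVP by 0.8 kcal/mol; this step is itself among the 117 steps counted.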